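Three bonds change in `C[C:2][O:9]C.Fc1cc(F)cc([SiH3:4])c1>>C[C@@H:2]([O:9]C)[SiH2:4]c1cc(F)cc(F)c1`: C2-Si4 forms, C2-H4 forms, and Si4-H4 breaks. The step drawn here, read from left to right, is an insertion of a singlet carbene into the Si-H bond of a hydrosilane. On the left stand two separate molecules. The carbene `C[C:2][O:9]C` has its carbon C2 drawn with two bonds and with no hydrogen, and no formal charge is written on any of its atoms. One of those two bonds runs to O9, the oxygen of a methoxy group. The hydrosilane `Fc1cc(F)cc([SiH3:4])c1` has a silicon atom, Si4, drawn with four bonds: three to hydrogen, H4 being one of these, and one to a benzene ring. That ring carries two fluorine atoms, each meta to the ring carbon that bears silicon. On the right stands one molecule, `C[O:9][C@H:2](C)[SiH2:4]c1cc(F)cc(F)c1`. In it C2 is drawn with four bonds, to a methyl group, to O9, to Si4 and to the former H4, so it is a stereocentre with four different substituents, and the product is drawn as one of its two mirror forms. Si4 is again drawn with four bonds, and two hydrogens remain on it where the reactant had three. Both reaction energies are taken between the separate, relaxed molecules of the two sides, the reactant side's energy being taken off the product side's; a single level serves throughout, B3LYP-D3(BJ)/def2-SVP in the gas phase, for geometries and harmonic frequencies too; throughout this class two molecules become one. A correction of +5.2 kcal/mol leads from this step's reaction energy of -68.0 kcal/mol in electronic energy to -62.8 kcal/mol with zero-point energy. The correction is a change in zero-point energy, the energy that every vibration keeps even at absolute zero: one molecule made from two has more vibrations than the two had together. Across all classes, over 22,029 computed steps in which two molecules become one (none larger than 28 non-hydrogen atoms), the correction has a median of +4.5 kcal/mol, and four in five lie between +3.4 kcal/mol and +5.6 kcal/mol; so a step of no known class is estimated by its electronic reaction energy plus 4.5 kcal/mol, with 1.1 kcal/mol as the margin. That count is mostly of cycloadditions, though, and a whole class of any kind can lie outside its margin. In this class by itself 39 steps are counted: a median correction of +5.0 kcal/mol, with four in five from +4.4 kcal/mol to +5.6 kcal/mol; this step lies inside that range. The finer rule puts the reaction energy with zero-point energy of a further step of the class at its electronic reaction energy plus 5.0 kcal/mol, margin 0.6 kcal/mol, as far as that range reaches from the median; a margin here is on the correction alone, not on the reaction energy's own accuracy. This step by the coarser rule: -63.5 kcal/mol, against -62.8 kcal/mol from the calculation, a gap of 0.7 kcal/mol, inside that rule's margin of 1.1 kcal/mol. The class's rule, worked likewise: -68.0 kcal/mol plus 5.0 kcal/mol gives -63.0 kcal/mol, 0.2 kcal/mol from the computed -62.8 kcal/mol, inside the class's margin of 0.6 kcal/mol; of the two the class's rule lands nearer.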